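The bonds to make and break, by atom label, come straight from the drawing: `Cl[C:3]#[N+:6][O-:7].C/[CH:8]=[N:2]/C>>C[C@@H:8]1[O:7][N:6]=[C:3](Cl)[N:2]1C`. As drawn, from left to right, this step is a 1,3-dipolar cycloaddition of a nitrile oxide to an imine. C3-N2 and O7-C8 are the two bonds that form, and nothing breaks in the drawing. On the left stands a nitrile oxide with chlorine on its carbon: C3 carries the chlorine and a triple bond to N6, N6 has a formal plus charge, and O7 has the formal minus charge. Its partner is an imine: C8 carries a methyl group and a hydrogen, and N2 carries a methyl group. In the product, N2-C8 drops to a single bond and C3-N6 is drawn double. Both formal charges are gone, and O7, N6, C3, N2 and C8 make up a five-membered ring. C8 is drawn as a stereocentre.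

Every barrier here is an electronic energy at B3LYP-D3(BJ)/def2-SVP; every barrier is taken from the separated molecules; the structures are the gas-phase ones throughout, and a solvent model is laid on them in single-point calculations. This step has a barrier of 2.9 kcal/mol in the gas phase and one of 4.4 kcal/mol in a conductor-like polarizable continuum model of acetonitrile, a shift of +1.5 kcal/mol with the change of medium. Looking at all 73 counted steps of this class, a median shift of +2.2 kcal/mol is found, and a span of +0.6 kcal/mol to +3.2 kcal/mol for eight of ten; this step, itself counted, lies within that span. If a further step of this class is in question, add 2.2 kcal/mol to its barrier in the gas phase to estimate the one in the conductor-like model of acetonitrile, the margin being 1.6 kcal/mol, the span's greatest distance from the median; the margin takes up the spread of the shift: how near a continuum model comes to a real solvent is another matter; with 1.6 kcal/mol of margin on 2.2 kcal/mol, eight cases of ten share the sign of the shift, while its size runs from +0.6 kcal/mol to +3.2 kcal/mol. With this step's own numbers the rule reads 2.9 kcal/mol plus 2.2 kcal/mol, or 5.1 kcal/mol; computed in the conductor-like model of acetonitrile, the barrier is 4.4 kcal/mol, and that leaves 0.7 kcal/mol, inside the margin; had nothing been added, 1.5 kcal/mol would lie between the two.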